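Start with what sits on the two reacting atoms, and read it off the drawing: `CC(C)(c1ccccc1Cl)[S@H+:9][SiH2-:4]>>CC(C)(c1ccccc1Cl)[S:9][SiH3:4]`.

As drawn, from left to right, this step is a shift of a hydrogen from sulfur to silicon in the Lewis adduct of a silylene with a single thiol molecule, the second half of the insertion into the S-H bond, computed in the gas phase.

What does S9 carry in the reactant? It has three partners: H9, Si4 and a carbon that bears two methyl groups and a benzene ring, and the drawing gives S9 a formal positive charge. That ring holds a chlorine ortho to the point of attachment. And Si4? It is bonded to S9 and to two hydrogens of its own, and it bears a formal negative charge. Which bonds must change? Two, and both involve H9: S9-H9 breaks and Si4-H9 forms. What does the product look like? Its S9 has two partners, the carbon and Si4, and no formal charge. Its Si4 has four partners, S9, the former H9 and the two hydrogens it already held, and no formal charge either.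

Each barrier stands above the reactant at its lowest located minimum; no structure was relaxed in a solvent model: each such model acts on the gas-phase geometries as they are; the barriers told here are electronic energies, all at B3LYP-D3(BJ)/def2-SVP.

This step's barrier is 18.4 kcal/mol in the gas phase and 20.2 kcal/mol in a conductor-like polarizable continuum model of toluene, and the shift is +1.8 kcal/mol.

Looking at all 141 counted steps of this class, the shifts centre on a median of +2.0 kcal/mol, with eight of ten inside +1.5 kcal/mol to +2.4 kcal/mol; this step is one of the counted; it lies within that span.

If a further step of this class is in question, add 2.0 kcal/mol to its barrier in the gas phase to estimate the one in the conductor-like model of toluene; the margin that goes with the estimate is 0.5 kcal/mol, the span's greatest distance from the median; the margin tells how well the one medium's barrier can stand in for the other's, nothing on the continuum model's accuracy.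

On the present step 18.4 kcal/mol plus 2.0 kcal/mol comes out at 20.4 kcal/mol; in the conductor-like model of toluene the calculation finds 20.2 kcal/mol, so that 0.2 kcal/mol lies between the two, inside the margin; without the 2.0 kcal/mol of the rule the gap is 1.8 kcal/mol.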